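In `c1cc([C@@H:1]2[CH:5]=[CH:7][CH:9]=[CH:3]2)ccn1>>c1cc([C:1]2=[CH:5][CH:7]=[CH:9][CH2:3]2)ccn1`, H1-C3 forms and H1-C1 breaks. These are the two bonds that have to be made and broken, and the one hydrogen H1 belongs to both of them.

Where do the two carbons stand? The five-membered ring runs C1, C5, C7, C9, C3 and closes back on C1, so C1 and C3 are direct neighbours. C1 is the saturated ring carbon of the reactant: it bears H1 and the pyridyl group, attached through its carbon opposite the nitrogen. C3 is a doubly bonded ring carbon with one hydrogen of its own.

How far apart are the two ends of the shift? Counted through C5, C7 and C9, C1 and C3 are the ends of a chain of five carbons; counted through the bond that closes the ring, they are adjacent. H1 goes from one end of that chain to the other.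

What must the remaining ring bonds do? In the reactant, C5-C7 and C9-C3 are the double bonds, and C1-C5 and C7-C9 are single bonds. C3 with two hydrogens has room for no double bond, and C1 without H1 needs one. C1-C5 rises to a double bond, C7-C9 rises to a double bond, C5-C7 drops to a single bond, and C9-C3 drops to a single bond.

What stands at the end? The product again holds a cyclopentadiene ring, now with C3 as its saturated carbon, carrying H1 and its original hydrogen. C1 keeps the pyridyl group and is a doubly bonded ring carbon, so the pyridyl group stands directly on the C1-C5 double bond. The pyridyl group itself stays as drawn on both sides, and all six bond changes lie at H1 and the five ring carbons.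

How high is the barrier for this shift of H1?

Each number in a solvent rests on single points at the gas-phase geometries, in electronic energy at B3LYP-D3(BJ)/def2-SVP, and is set against the gas phase; the barrier is counted from the minimum at the reactant end of the path; up to 0.5 kcal/mol counts as about the same. The calculation finds a barrier of 22.9 kcal/mol in the gas phase.

The conductor-like model lowers the barrier by 1.1 kcal/mol in acetonitrile and lowers it by 0.6 kcal/mol in toluene. SMD lowers the barrier by 1.8 kcal/mol in acetonitrile and lowers it by 0.8 kcal/mol in toluene. Between the conductor-like model and SMD the barrier differs most for acetonitrile: by 0.7 kcal/mol, SMD's being the lower.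

The charges are IAO charges. The named atoms are the five ring carbons C1, C3, C5, C7 and C9 and the hydrogen H1, and at them H1-C3 forms, H1-C1 breaks, C1-C5 rises to a double bond, C7-C9 rises to a double bond, C5-C7 drops to a single bond and C9-C3 drops to a single bond. Signs aside, the named atoms bear 0.19 e more charge at the transition state than at the reactant end of the path. In every 100 steps computed alike whose named atoms bear over 0.10 e more charge, signs aside, at the transition state, acetonitrile in the conductor-like model lowers the barrier in 64, raises it in 16 and leaves it about the same in 20: this step belongs to the 64 with the lower barrier; in SMD acetonitrile lowers this step's barrier.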